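The bonds that have to be made and broken can all be read from the scheme: `CC(=O)[CH:3]=[N+:6]=[N-:7].C/[N:5]=[CH:2]/CCC#N>>CC(=O)[C@@H:3]1[N:6]=[N:7][N:5](C)[C@H:2]1CCC#N`. The step drawn here, read from left to right, is a 1,3-dipolar cycloaddition of a diazo compound to an imine.

Two bonds form, C3-C2 and N7-N5, and neither has a counterpart in the starting molecules. Nothing is lost outright: C3-N6 drops to a single bond and C2-N5 drops to a single bond, so both of these atom pairs stay joined. N6-N7 is drawn as a double bond on both sides of the arrow.

The diazo compound is a short chain. A methyl group sits on a ketone carbonyl carbon, and that carbonyl carbon is bonded to C3. C3 carries one hydrogen and is double-bonded to N6, which is double-bonded to the terminal N7. N6 is drawn with a positive formal charge and N7 with a negative one.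

In the imine, C2 is double-bonded to N5. N5 carries a methyl group. C2 carries one hydrogen and a chain of two methylene groups ending in a cyano group. Neither the cyano group nor the ketone carbonyl has a bond on the list of changes.

The product, `CC(=O)[C@@H:3]1[N:6]=[N:7][N:5](C)[C@H:2]1CCC#N`, holds a new five-membered ring of two carbons and three nitrogens, closed through C3, N6, N7, N5 and C2, and it is drawn with no formal charges. C3 now bears its hydrogen, the acetyl group, N6 and C2. C2 bears its hydrogen, the cyano-ended chain, N5 and C3. N5 keeps its methyl group and is now singly bonded to both C2 and N7. C3 and C2 are both drawn as stereocentres with a defined configuration.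

Geometries from B3LYP-D3(BJ)/def2-SVP; on them electronic energies in the gas phase, barriers from the separated molecules. 29.6 kcal/mol at B3LYP/def2-SVP, 21.1 kcal/mol at B3LYP-D3(BJ)/def2-SVP: this step's barrier moves by -8.5 kcal/mol between the two. Its class, 61 steps computed alike, has a median of -8.5 kcal/mol for that change, with eight of ten from -10.2 kcal/mol to -6.6 kcal/mol: this step lies inside that span. A next step of this class computed alike: its barrier at B3LYP/def2-SVP plus the class's median, give or take 1.9 kcal/mol, is what to expect at B3LYP-D3(BJ)/def2-SVP: it held in eight of ten or more of these steps. On this step itself 29.6 kcal/mol with the median added gives 21.1 kcal/mol, 0.0 kcal/mol from the 21.1 kcal/mol at B3LYP-D3(BJ)/def2-SVP: within that allowance; without the median added the miss is 8.5 kcal/mol; this step is itself among the 61 steps counted.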